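I start with what is drawn. The reactant is `CC[S@@:8]([CH2:9][CH:6]=[CH2:4])=[O:3]`. S8 carries three things: an ethyl group, the oxygen O3, and the methylene C9. C9 is the near end of an allyl group; next comes C6, and C6 is doubly bonded to the terminal methylene C4. The product is `CC[S:8][O:3][CH2:4][CH:6]=[CH2:9]`. There O3 sits between S8 and C4, and the terminal methylene is now C9.

I go through the bonds one at a time. C4-O3 forms. C9-S8 breaks. C6-C9 rises to a double bond. C4-C6 drops to a single bond. S8-O3 drops to a single bond. The allyl group has swapped the end by which it is held, from sulfur to oxygen. The ethyl group takes no part.

I count the reacting atoms: S8, O3, C4, C6, C9. At the saddle point these form a ring of five atoms.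

The saddle point and the minima on both sides were optimised at B3LYP-D3(BJ)/def2-SVP. Every other level is a single point on those geometries. What is open? How high is the barrier at the geometry's own level? What does each other level give for it? How much does the number move from level to level?

I need a convention before any energy: barriers are counted from the reactant at its lowest located minimum; unless something else is named they are given in electronic energy, in the gas phase, at B3LYP-D3(BJ)/def2-SVP.

At the geometry's own level the calculation gives a 13.6 kcal/mol barrier in electronic energy above the reactant at its lowest located minimum at B3LYP-D3(BJ)/def2-SVP in the gas phase.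

Now the other levels, one name after another. I take the second functional with the same basis set, and the calculation gives a 17.0 kcal/mol barrier in electronic energy above the reactant at its lowest located minimum at PBE0-D3(BJ)/def2-SVP//B3LYP-D3(BJ)/def2-SVP in the gas phase. I keep that functional and change the basis set, and the calculation gives a 23.8 kcal/mol barrier in electronic energy above the reactant at its lowest located minimum at PBE0-D3(BJ)/def2-TZVP//B3LYP-D3(BJ)/def2-SVP in the gas phase. Next in line, the calculation gives a 20.1 kcal/mol barrier in electronic energy above the reactant at its lowest located minimum at ωB97X-D/def2-SVP//B3LYP-D3(BJ)/def2-SVP in the gas phase. The remaining level yields a 26.6 kcal/mol barrier in electronic energy above the reactant at its lowest located minimum at ωB97M-V/def2-TZVP//B3LYP-D3(BJ)/def2-SVP in the gas phase.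

Now the shifts, in the same order. Set against B3LYP-D3(BJ)/def2-SVP, PBE0-D3(BJ)/def2-SVP//B3LYP-D3(BJ)/def2-SVP raises the barrier, counted from the reactant at its lowest located minimum, by 3.4 kcal/mol, both in electronic energy in the gas phase. Set against B3LYP-D3(BJ)/def2-SVP, PBE0-D3(BJ)/def2-TZVP//B3LYP-D3(BJ)/def2-SVP raises the barrier, counted from the reactant at its lowest located minimum, by 10.1 kcal/mol, both in electronic energy in the gas phase. Set against B3LYP-D3(BJ)/def2-SVP, ωB97X-D/def2-SVP//B3LYP-D3(BJ)/def2-SVP raises the barrier, counted from the reactant at its lowest located minimum, by 6.4 kcal/mol, both in electronic energy in the gas phase. Set against B3LYP-D3(BJ)/def2-SVP, ωB97M-V/def2-TZVP//B3LYP-D3(BJ)/def2-SVP raises the barrier, counted from the reactant at its lowest located minimum, by 12.9 kcal/mol, both in electronic energy in the gas phase.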